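`C[C@@:6]1(C2CC2)[O:7][O:4][O:9][CH2:3]1`

The bonds at issue are C6-C3 and O4-O9 in `C[C@@:6]1(C2CC2)[O:7][O:4][O:9][CH2:3]1>>[O:9]=[CH2:3].C/[C:6](C1CC1)=[O+:7]\[O-:4]`.

The step drawn here, read from left to right, is a cycloreversion of a primary ozonide to a carbonyl oxide and a carbonyl compound.

What is the molecule on the left? `C[C@:6]1(C2CC2)[CH2:3][O:9][O:4][O:7]1` is a five-membered ring of two carbons and three oxygens. The three oxygens form an unbroken chain, O7, O4 and O9, from C6 to C3.

What sits at the two carbons? C6 carries a methyl group and a cyclopropyl group and is a stereocentre as drawn. C3 is a methylene carbon with two hydrogens.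

What stands on the right? There are two separate molecules. `[CH2:3]=[O:9]` is formaldehyde and holds C3 and O9. `C/[C:6](=[O+:7]\[O-:4])C1CC1` is the carbonyl oxide and holds C6, O7 and O4, with a formal positive charge on O7 and a formal negative charge on O4.

Which bonds are gone and which are new? C6-C3 breaks and O4-O9 breaks. O9-C3 rises to a double bond, and C6-O7 rises to a double bond.

Electronic energies in the gas phase are used throughout; the geometries come from B3LYP-D3(BJ)/def2-SVP and stay the same at both levels; reaction energies are differences between the separate, relaxed molecules of the two sides.

The reaction energy of this step is -2.2 kcal/mol at B3LYP-D3(BJ)/def2-SVP, 0.6 kcal/mol at ωB97M-V/def2-TZVP; the shift is +2.8 kcal/mol; the reaction energy's sign turns between the two levels.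

Among the 31 steps counted for this class, the shift has a median of +3.5 kcal/mol, eight of ten from +2.5 kcal/mol to +4.1 kcal/mol; this step is among those counted and lies inside that span.

Given a further step of the class, the estimate of the reaction energy at ωB97M-V/def2-TZVP is the value at B3LYP-D3(BJ)/def2-SVP plus 3.5 kcal/mol, give or take 1.0 kcal/mol (how far that span reaches from its median); the margin tells how well the one level can stand in for the other in this class, not how accurate either is.

Applied to this step, the rule turns -2.2 kcal/mol into 1.3 kcal/mol (plus 3.5 kcal/mol), where ωB97M-V/def2-TZVP gives 0.6 kcal/mol, a gap of 0.7 kcal/mol, inside the margin.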